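Look at the structures as drawn, `FC(F)(F)Oc1ccc[c:2]([N:5]=[N+:6]=[N-:9])[n:7]1>>FC(F)(F)Oc1ccc[c:2]2[n:5][n:6][n:9][n:7]12`: the azide group sits on C2, the ring nitrogen N7 stands right next to C2, and the trifluoromethoxy group sits on the other carbon beside N7. Which atoms meet? You can see it in the product: N9, the end nitrogen of the azide group, is now bonded to the ring nitrogen, and N7-N9 is the new bond. The product keeps its six-membered ring and carries a second, five-membered ring fused to it, made of four nitrogens and one carbon. As drawn, from left to right, this step is an azide-tetrazole ring closure.

Where do the geometries come from? The saddle point and the minima on both sides were optimised at B3LYP-D3(BJ)/def2-SVP, and every other level you meet today is a single point on those geometries. Two questions are open. How high is the barrier at each level, and what reaction energy goes with it? What follows is electronic energy at B3LYP-D3(BJ)/def2-SVP in the gas phase wherever nothing else is named, with each barrier counted from the reactant at its lowest located minimum.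

Start at home, where the ring closure has a barrier of 26.2 kcal/mol in electronic energy above the reactant at its lowest located minimum at B3LYP-D3(BJ)/def2-SVP in the gas phase. Beside that barrier stands an 11.4 kcal/mol reaction energy in electronic energy between the separate, relaxed molecules of the two sides at B3LYP-D3(BJ)/def2-SVP in the gas phase.

Now swap only the basis set. What comes out? The calculation arrives at a barrier of 26.0 kcal/mol in electronic energy above the reactant at its lowest located minimum at B3LYP-D3(BJ)/def2-TZVP//B3LYP-D3(BJ)/def2-SVP in the gas phase. With it comes an 11.3 kcal/mol reaction energy in electronic energy between the separate, relaxed molecules of the two sides at B3LYP-D3(BJ)/def2-TZVP//B3LYP-D3(BJ)/def2-SVP in the gas phase. In electronic energy in the gas phase, the change from B3LYP-D3(BJ)/def2-SVP to B3LYP-D3(BJ)/def2-TZVP//B3LYP-D3(BJ)/def2-SVP moves the barrier, counted from the reactant at its lowest located minimum, by 0.1 kcal/mol, which counts as about the same.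

Next, change the functional and return to the basis set you started with. Here the step has a barrier of 26.0 kcal/mol in electronic energy above the reactant at its lowest located minimum at PBE0-D3(BJ)/def2-SVP//B3LYP-D3(BJ)/def2-SVP in the gas phase. The two sides stand at a 7.4 kcal/mol reaction energy in electronic energy between the separate, relaxed molecules of the two sides at PBE0-D3(BJ)/def2-SVP//B3LYP-D3(BJ)/def2-SVP in the gas phase. In electronic energy in the gas phase, the change from B3LYP-D3(BJ)/def2-SVP to PBE0-D3(BJ)/def2-SVP//B3LYP-D3(BJ)/def2-SVP moves the barrier, counted from the reactant at its lowest located minimum, by 0.2 kcal/mol, which counts as about the same.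

Keep that functional and swap the basis set once again. You now have a barrier of 24.8 kcal/mol in electronic energy above the reactant at its lowest located minimum at PBE0-D3(BJ)/def2-TZVP//B3LYP-D3(BJ)/def2-SVP in the gas phase. Alongside it you find a 5.7 kcal/mol reaction energy in electronic energy between the separate, relaxed molecules of the two sides at PBE0-D3(BJ)/def2-TZVP//B3LYP-D3(BJ)/def2-SVP in the gas phase. In electronic energy in the gas phase, the change from B3LYP-D3(BJ)/def2-SVP to PBE0-D3(BJ)/def2-TZVP//B3LYP-D3(BJ)/def2-SVP lowers the barrier, counted from the reactant at its lowest located minimum, by 1.3 kcal/mol.

One level remains, with a functional and a basis set of its own. What does it give? The saddle point now stands at a barrier of 27.3 kcal/mol in electronic energy above the reactant at its lowest located minimum at M06-2X/6-311+G(d,p)//B3LYP-D3(BJ)/def2-SVP in the gas phase. For the two sides you get an 8.2 kcal/mol reaction energy in electronic energy between the separate, relaxed molecules of the two sides at M06-2X/6-311+G(d,p)//B3LYP-D3(BJ)/def2-SVP in the gas phase. In electronic energy in the gas phase, the change from B3LYP-D3(BJ)/def2-SVP to M06-2X/6-311+G(d,p)//B3LYP-D3(BJ)/def2-SVP raises the barrier, counted from the reactant at its lowest located minimum, by 1.1 kcal/mol.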